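The methyl member: `C/[CH:3]=[N+:6](/C)[O-:5].NC(=O)[CH:8]=[CH2:4]>>C[C@H:3]1[N:6](C)[O:5][C@H:8](C(N)=O)[CH2:4]1`. The vinyl member: `C=C/[CH:3]=[N+:6](/C)[O-:5].NC(=O)[CH:8]=[CH2:4]>>C=C[C@H:3]1[N:6](C)[O:5][C@H:8](C(N)=O)[CH2:4]1`. Read from left to right, both reactions drawn here are of one class: each is a 1,3-dipolar cycloaddition of a nitrone to an alkene.

Both reactions use the same alkene, acrylamide, and the same reacting core on the nitrone. In the alkene, C4 is the bare methylene end and C8 carries the carbamoyl group. In the nitrone, C3 is a carbon doubly bonded to N6, N6 bears a methyl group and a positive formal charge, and O5 sits on N6 with a negative formal charge. Two bonds form in each reaction: C3-C4 and O5-C8. No bond breaks outright; C3-N6 drops to a single bond and C4-C8 drops to a single bond. The one change between the two reactions is the group on C3: the methyl member has a methyl group there, the vinyl member a vinyl group. That group sits directly on an atom that gains a bond. Each product is a saturated five-membered isoxazolidine ring, running O5, N6, C3, C4, C8, with a methyl group on N6 and the carbamoyl group on C8. C3 keeps its methyl group in the methyl member's product and its vinyl group, double bond intact, in the vinyl member's product.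

The zero of both barriers is the separated molecules; the level and the medium stay the same throughout: B3LYP-D3(BJ)/def2-SVP, in the gas phase; which barrier is the lower is said only for gaps over 1.0 kcal/mol; no structure is optimised anew for the other kind of energy: geometries and harmonic frequencies are those of B3LYP-D3(BJ)/def2-SVP; the zero-point-corrected energy is the electronic energy plus the zero-point energy of the harmonic vibrations. The methyl member's barrier stands at 2.6 kcal/mol and the vinyl member's at 5.6 kcal/mol in electronic energy; the methyl member's is the lower by 3.0 kcal/mol. For the methyl member the barrier in the zero-point-corrected energy is 4.7 kcal/mol, for the vinyl member it is 7.3 kcal/mol; the gap is 2.6 kcal/mol, and the lower barrier is the methyl member's. The methyl member's barrier moves by +2.1 kcal/mol from electronic energy to the zero-point-corrected energy, the vinyl member's by +1.7 kcal/mol; the gap between the two, counted as the vinyl member's barrier less the methyl member's, changes from +3.0 kcal/mol to +2.6 kcal/mol, by 0.4 kcal/mol. Across 161 counted pairs of 208 reactions in this class, by size, the median move is 1.6 kcal/mol for a barrier and 0.2 kcal/mol for a gap, and eight gaps of ten move by 0.4 kcal/mol or less; where the gap is called in electronic energy, in 97 pairs, the order holds in the zero-point-corrected energy in 88, turns in none and is too close to call in 9; the count takes in this pair too. When a further pair of the class is taken up, the gap in electronic energy stands for the gap in the zero-point-corrected energy, give or take 0.4 kcal/mol in eight cases of ten; a barrier by itself moves by 1.6 kcal/mol in the median, at least twice as far as a gap (0.2 kcal/mol); what is counted is what the change of the kind of energy does to a pair's gap, not the error of the harmonic treatment. With 0.4 kcal/mol, the move of this pair's gap lies within the allowance of 0.4 kcal/mol; and the order stands: the lower barrier is the methyl member's in electronic energy and in the zero-point-corrected energy.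

How often such an estimate holds was counted on some computed cases of the class; for further cases it may hold less often.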